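Start with the drawing: `C[C:8]1=[CH:5][CH2:7][CH2:12][CH:10]=[C:1]1F.N#C/[CH:9]=[CH:3]\C#N>>C[c:8]1[cH:5][cH:7][cH:12][cH:10][c:1]1F.N#C[CH2:9][CH2:3]C#N`. On the ring, the methyl group sits on C8 and the fluorine on C1, and these two carbons are bonded to each other. The reacting ring atoms are C7 and C12, two neighbouring methylene carbons; C7 holds H7 and C12 holds H12. Their other ring neighbours, C5 and C10, each carry one hydrogen, so neither the methyl group nor the fluorine stands directly beside a reacting carbon. On the partner, C9 and C3 each carry one cyano group, and each of these two carbons is a reacting atom.

The step drawn here, read from left to right, is a transfer of two hydrogens from a dihydroarene to an alkene, drawn as one step.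

Two bonds form, H7-C9 and H12-C3, and two break, H7-C7 and C12-H12. C9-C3 drops to a single bond, and C7-C12 gains double-bond character.

How high is the climb for this pair of hydrogens? Which kind of energy goes into that figure, and where does the count begin?

Here the level is ωB97M-V/def2-TZVP//B3LYP-D3(BJ)/def2-SVP in the gas phase, energies are told in electronic energy and a barrier is measured from the separated molecules, save where something else is named. On that footing the step has a 31.0 kcal/mol barrier at ωB97M-V/def2-TZVP//B3LYP-D3(BJ)/def2-SVP in the gas phase, in electronic energy, above the separated molecules. Zero-point energy brings the saddle point to a 27.6 kcal/mol barrier at ωB97M-V/def2-TZVP//B3LYP-D3(BJ)/def2-SVP in the gas phase, in electronic energy with zero-point energy, above the separated molecules.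

The enthalpy of activation is the heat content of the saddle point minus that of the starting molecules at a given temperature, with vibrational energy included.

For this step it appears as a 27.3 kcal/mol barrier at ωB97M-V/def2-TZVP//B3LYP-D3(BJ)/def2-SVP in the gas phase, in enthalpy, above the separated molecules. Free energy then gives a 39.5 kcal/mol barrier at ωB97M-V/def2-TZVP//B3LYP-D3(BJ)/def2-SVP in the gas phase, in free energy (harmonic, 1 atm), above the separated molecules. With the low modes treated after Grimme, the step carries a 40.6 kcal/mol barrier at ωB97M-V/def2-TZVP//B3LYP-D3(BJ)/def2-SVP in the gas phase, in free energy (low modes after Grimme, 1 atm), above the separated molecules. A change of standard state gives a 37.6 kcal/mol barrier at ωB97M-V/def2-TZVP//B3LYP-D3(BJ)/def2-SVP in the gas phase, in free energy (harmonic, 1 M), above the separated molecules. The Grimme treatment at that standard state comes to a 38.7 kcal/mol barrier at ωB97M-V/def2-TZVP//B3LYP-D3(BJ)/def2-SVP in the gas phase, in free energy (low modes after Grimme, 1 M), above the separated molecules.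

All of these count from the separated molecules. The two partners can also meet in a complex, and that minimum at the reactant end of the path is a starting point of its own. How far apart do the two zeros lie?

Counted from the complex of the two partners the barrier in electronic energy at B3LYP-D3(BJ)/def2-SVP in the gas phase is 9.4 kcal/mol higher than counted from the separated molecules. The depth of the complex is no sharp number here: in a double-zeta basis close partners borrow each other's basis functions, and that lowers both the complex and the transition state by a few kcal/mol against the separated molecules.

Starting from the complex, the step has a 37.9 kcal/mol barrier at ωB97M-V/def2-TZVP//B3LYP-D3(BJ)/def2-SVP in the gas phase, in electronic energy, above the complex of the two partners. From that same minimum, the calculation places the saddle point at a 33.9 kcal/mol barrier at ωB97M-V/def2-TZVP//B3LYP-D3(BJ)/def2-SVP in the gas phase, in electronic energy with zero-point energy, above the complex of the two partners. The enthalpy count yields a 32.9 kcal/mol barrier at ωB97M-V/def2-TZVP//B3LYP-D3(BJ)/def2-SVP in the gas phase, in enthalpy, above the complex of the two partners. The free-energy count yields a 35.2 kcal/mol barrier at ωB97M-V/def2-TZVP//B3LYP-D3(BJ)/def2-SVP in the gas phase, in free energy (harmonic, 1 atm), above the complex of the two partners. With Grimme's treatment of the low modes, the complex sits below the saddle point by a 34.7 kcal/mol barrier at ωB97M-V/def2-TZVP//B3LYP-D3(BJ)/def2-SVP in the gas phase, in free energy (low modes after Grimme, 1 atm), above the complex of the two partners.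

Where does the step lead once the hydrogens have crossed?

The path shows a reaction energy of -36.8 kcal/mol at B3LYP-D3(BJ)/def2-SVP in the gas phase, in electronic energy, between the minima at the two ends of the path.

The step has a reaction energy of -38.7 kcal/mol at ωB97M-V/def2-TZVP//B3LYP-D3(BJ)/def2-SVP in the gas phase, in electronic energy, between the minima at the two ends of the path.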